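The forecaster thought at once of a hydrogen hopping from one carbon to another inside a single molecule. I start from the same drawing, `c1n[cH:3][c:8](O[CH3:4])[nH]1>>C1=N[CH2:3][C:8](=[O+][CH2-:4])N1`.

Let me read it. The reactant is `[CH3:4]O[c:8]1[cH:3]nc[nH]1`. A methoxy group hangs on ring carbon C8. C3 is the ring carbon next to C8. H4 sits on the methyl carbon C4. In the product, `[CH2-:4][O+]=[C:8]1[CH2:3]N=CN1`, the former H4 sits on C3. So C4-H4 breaks. C3-H4 forms. Nothing else is made or cut as drawn. The product carries a formal positive charge on oxygen and a formal negative charge on C4. C3 now bears two hydrogens.

Now the forecast. The forecaster reasoned that the hydrogen would have to bridge two carbons held apart by the oxygen linker. It reasoned that such a cramped cyclic transfer would give poor overlap. It expected barriers for shifts of this geometry to be very high. The forecaster argued that the product should make matters worse. In the forecaster's view the ring would give up its special stability once C3 is saturated. The forecaster mistakenly held that the carbanion beside the charged oxygen would have nothing to spread its negative charge, though in this carbonyl ylide the charge can spread onto C8. The product should therefore lie well above the reactant, it reasoned. From that the forecaster inferred a saddle point that would look like the product. H4 should then be close to C3 already, on a bond only a little stretched. The bond from C4 to H4 was expected to be stretched further than that.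

That is the guess. Now I go to the calculation, geometry before energy.

Where is H4 at the top of the path? The calculation gives 1.24 Å for C3-H4 and 1.87 Å for C4-H4 at the transition state. For reference, the path starts with C4-H4 at 1.10 Å at the reactant end of the path, and it finishes with C3-H4 at 1.12 Å at the product end of the path.

Lengths are one gauge. Bond orders are another. One convention is needed: by bond order is meant the Wiberg bond order in the IAO basis, by charge the IAO charge, at B3LYP-D3(BJ)/def2-SVP. The calculation gives a bond order of 0.66 for C3-H4 at the transition state and a bond order of 0.27 for C4-H4. As a measure of progress, the two forming and breaking bonds have made 75% of their change in bond order on average. On the sequence, along the path C4-H4 and C3-H4 change together. The ring bond beside the landing site shows a bond order of 1.14 for C8-C3 at the transition state.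

What about charge on the carbon that gives up the hydrogen? The calculation starts from C4 with a charge of -0.17 e at the reactant end of the path. At the top it finds C4 with a charge of -0.36 e at the transition state.

Now the energy. A convention again: what follows is electronic energy at M06-2X/def2-TZVP on geometries from B3LYP-D3(BJ)/def2-SVP in the gas phase wherever nothing else is named, with each barrier counted from the minimum at the reactant end of the path. The calculation gives a 75.5 kcal/mol barrier in electronic energy above the minimum at the reactant end of the path at M06-2X/def2-TZVP//B3LYP-D3(BJ)/def2-SVP in the gas phase. The other end of the path comes with a reaction energy of 71.8 kcal/mol in electronic energy between the minima at the two ends of the path at M06-2X/def2-TZVP//B3LYP-D3(BJ)/def2-SVP in the gas phase.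

Now I check the guesses one by one. On the height: the blind forecast of 88.0 kcal/mol for the barrier in electronic energy above the minimum at the reactant end of the path at M06-2X/def2-TZVP//B3LYP-D3(BJ)/def2-SVP in the gas phase came out 12.5 kcal/mol too high. On where the saddle point lies: the blind forecast that the transition state would be late holds: the transition state is late. On the new bond: the blind forecast of 1.30 Å for C3-H4 at the transition state came out 0.06 Å too long, which counts as a hit. On the old bond: the forecast of 1.48 Å for C4-H4 came out 0.39 Å too short.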